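Two bonds have to be made in `C[N:4]=[N+:7]=[N-:5].C1COC(C[C:3]#[CH:8])O1>>C[n:4]1[n:7][n:5][cH:8][c:3]1CC1OCCO1`: N4-C3 and N5-C8. The step drawn here, read from left to right, is a 1,3-dipolar cycloaddition of an azide to an alkyne. On the left stand two separate molecules. The first is methyl azide, a chain of N4, N7 and N5 with double bonds N4-N7 and N7-N5, a formal positive charge on N7 and a formal negative charge on N5. N4 carries the methyl group, and N5 is the bare end of the chain. The second is an alkyne with its triple bond between C3 and C8. C8 is the terminal carbon and bears one hydrogen. C3 bears a methylene group, and that methylene is joined to the carbon lying between the two oxygens of a dioxolane ring. On the right stands one molecule, built on a five-membered ring of three nitrogens and two carbons, with both formal charges gone. Of the bonds on the left, none is gone outright: N4-N7, N7-N5 and C3-C8 are present on the right as ring bonds. The methyl group and the methylene group are attached to neighbouring ring atoms, N4 and C3, and the one ring hydrogen stands on C8. The comparison is of electronic energies in the gas phase; by reaction energy is meant the difference between the separate, relaxed molecules of the two sides; only the level of the energy changes: the geometries are those of B3LYP-D3(BJ)/def2-SVP. The reaction energy of this step is -71.6 kcal/mol at B3LYP/def2-SVP, -79.3 kcal/mol at B3LYP-D3(BJ)/def2-SVP; that is a shift of -7.7 kcal/mol. In this class, with 427 steps counted, the same change of level shifts the reaction energy by -6.7 kcal/mol in the median, by -8.2 kcal/mol to -5.3 kcal/mol in eight of ten; among those counted, this step lies inside that span. With a further step of this class in hand, the estimate of the reaction energy at B3LYP-D3(BJ)/def2-SVP is the value at B3LYP/def2-SVP less 6.7 kcal/mol, with a margin of 1.5 kcal/mol, that span's farthest reach from its median; what the margin covers is the shift's spread among the counted steps, not the error of either level. Applied to this step, the rule turns -71.6 kcal/mol into -78.3 kcal/mol (less 6.7 kcal/mol), where B3LYP-D3(BJ)/def2-SVP gives -79.3 kcal/mol, 1.0 kcal/mol away, inside the margin.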